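`C[NH:3][OH:1].O[C:5](O)=[O:7]`

The single change sits on C5, the carbonyl carbon of the acid partner: in one member it carries a methyl group, in the other a hydroxy group. The other partner, `CNO`, is the same in both. The hydroxy member reads `C[NH:3][OH:1].O[C:5](O)=[O:7]>>C[N:3]=[O:1].O[CH:5](O)[OH:7]`, and the methyl member reads `C[NH:3][OH:1].C[C:5](O)=[O:7]>>C[N:3]=[O:1].C[CH:5](O)[OH:7]`.

Reading the drawn structures, two hydrogens move across in a single step. H3 leaves nitrogen and goes to carbon: N3-H3 breaks and H3-C5 forms. H1 leaves one oxygen and goes to another: O1-H1 breaks and H1-O7 forms. The reacting atoms close a ring of six at the transition state. The varied group is therefore attached directly to an atom that takes on a new bond.

What does the swap do to the height of the barrier? How far has each of the four bonds come at the saddle point? What charge does C5 carry there, and where does the step end?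

A word on the energies to begin with: unless something else is named, an energy here is an electronic energy at ωB97M-V/def2-TZVP on geometries from B3LYP-D3(BJ)/def2-SVP in the gas phase, and a barrier is counted from the complex of the two partners. The calculation gives the following for the climb: from the methyl member to the hydroxy member the barrier in electronic energy above the complex of the two partners at ωB97M-V/def2-TZVP//B3LYP-D3(BJ)/def2-SVP in the gas phase goes up by 6.3 kcal/mol, from 55.9 kcal/mol to 62.2 kcal/mol.

Now the transition states, and here bond orders are Wiberg bond orders in the IAO basis and charges are IAO charges, at B3LYP-D3(BJ)/def2-SVP. The group stands on C5. The bond to ask about next is H3-C5, set against the oxygen-side transfer. In the calculation, at the transition state of the hydroxy member, H3-C5 is less advanced than H1-O7, and O1-H1 is further along than H3-C5 at the transition state of the hydroxy member. For the other member the calculation finds that at the transition state of the methyl member, H3-C5 is less advanced than H1-O7, and at the transition state of the methyl member, O1-H1 is further along than H3-C5.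

Next comes the bond that gives up H3. The calculation finds that at the transition state of the hydroxy member, N3-H3 is less advanced than O1-H1, and likewise at the transition state of the methyl member, O1-H1 is further along than N3-H3.

How do the two bonds to H1 stand against each other? According to the calculation, H1-O7 and O1-H1 are about equally far along at the transition state of the hydroxy member, and H1-O7 and O1-H1 are about equally far along at the transition state of the methyl member.

As for the place of the saddle point along the path, the calculation finds that the transition state is late in both members.

Setting the two members side by side, the calculation finds that the two members are about the same in the share of its change in bond order that H3-C5 has made, the share of its change in bond order that H1-O7 has made, the share of its change in bond order that N3-H3 has made, the share of its change in bond order that O1-H1 has made, the charge on H3, the charge on N3, the charge on O1, the charge on H1 and the charge on O7, all at the transition state.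

That leaves the atom that bears the varied group. By the calculation, the charge on C5 at the transition state of the hydroxy member, 0.52 e, is more positive than that at the transition state of the methyl member, 0.37 e.

Where does the step end in each case? The calculation finds that the reaction energy in electronic energy between the minima at the two ends of the path at ωB97M-V/def2-TZVP//B3LYP-D3(BJ)/def2-SVP in the gas phase for the methyl member, 28.8 kcal/mol, is lower than that for the hydroxy member, 31.8 kcal/mol.

One further look is at the barriers on the level of the geometries themselves. There the calculation gives a barrier for the methyl member of 47.8 kcal/mol in electronic energy above the complex of the two partners at B3LYP-D3(BJ)/def2-SVP in the gas phase. Beside it the calculation gives a barrier for the hydroxy member of 53.4 kcal/mol in electronic energy above the complex of the two partners at B3LYP-D3(BJ)/def2-SVP in the gas phase.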